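In the open-chain reactant `C/[N:3]=[C:1](N)/[CH:4]=[N:7]\N` four reacting atoms stand in a row. N3 carries a methyl group and is drawn with a double bond to C1. C1 bears an amino group and is joined by a single bond to C4, a carbon that carries one hydrogen. C4 in turn is drawn with a double bond to N7, and N7 bears a second amino group. In the product `C[n:3]1[n:7](N)[cH:4][c:1]1N` the two ends of this row are tied to each other, so a ring of four atoms results, with the methyl group and the two amino groups still on the atoms that bore them. As drawn, N7-N3 forms. C1-N3 drops to a single bond, C1-C4 rises to a double bond, and C4-N7 drops to a single bond.

From the structures alone the forecaster reasoned that the two nitrogen ends would swing toward each other while the double bonds shift inward. The forecaster judged the ring to be an unfavourable place to arrive at, and it reasoned that two neighbouring nitrogen atoms with lone pairs would repel each other. It thought that the open chain would be stabilised by its conjugation and by the amino group on C1. The closure was therefore expected to cost energy overall, and the saddle point should then look like the ring. The forecaster argued that twisting the chain and compressing its end angles would be paid for ahead of any return from the weak new bond, so the climb was expected to be a costly one. The forecaster concluded that the shift of the double bonds would be coupled to the single new bond, so the path should show neither a hidden intermediate nor a shoulder.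

Two conventions come next. For energies, unless something else is named, an energy here is an electronic energy at B3LYP-D3(BJ)/def2-SVP in the gas phase, and a barrier is counted from the minimum at the reactant end of the path. For the bonds, by bond order is meant the Wiberg bond order in the IAO basis, by charge the IAO charge.

The quantity to follow along the path is the separation of the two nitrogen ends. In the middle of the stretch, 50% into the stretch of the path in which the bonds change, the electronic energy at B3LYP-D3(BJ)/def2-SVP in the gas phase stands at 70.9 kcal/mol above the minimum at the reactant end of the path; N7-N3 is 2.03 Å long (bond order 0.55). What remains to look at is the same pair of atoms where the changes are complete: 100% into that stretch the energy stands at 62.2 kcal/mol; N7-N3 is 1.62 Å long (bond order 0.84).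

The top of this path corresponds to a barrier of 72.3 kcal/mol in electronic energy above the minimum at the reactant end of the path at B3LYP-D3(BJ)/def2-SVP in the gas phase. A single-point energy on the same geometries gives a barrier of 73.5 kcal/mol in electronic energy above the minimum at the reactant end of the path at ωB97M-V/def2-TZVP//B3LYP-D3(BJ)/def2-SVP in the gas phase. On the height of the climb, the blind forecast of 45.0 kcal/mol for the barrier in electronic energy above the minimum at the reactant end of the path at B3LYP-D3(BJ)/def2-SVP in the gas phase came out 27.3 kcal/mol too low. As to where the saddle point lies, the blind forecast that the transition state would be late does not hold: judged by how far the bond changes have come, the transition state is central. The forecast that the path would run in one stage holds: along the path the bonds change in one stage.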